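The forecaster's first thought went to the roles that the two molecules would play. The step in question is `CC(=O)[CH:2]=[N+:4]=[N-:3].c1cc(C[C:1]#[CH:9])co1>>CC(=O)[C@H:2]1[N:4]=[N:3][CH:9]=[C:1]1Cc1ccoc1`. As drawn, from left to right, this step is a 1,3-dipolar cycloaddition of a diazo compound to an alkyne. Partner A is `CC(=O)[CH:2]=[N+:4]=[N-:3]`, which bears C2, N3 and N4, and partner B is `[CH:9]#[C:1]Cc1ccoc1`, which bears C1 and C9.

As drawn, partner A carries an acetyl group on C2, and C2 is joined to the chain of N4 and N3. Partner B ends in C9, which bears a hydrogen, while C1 holds the methylene link to the furan ring. The bonds C2-C1 and N3-C9 form, so a ring of five atoms closes, and it contains C2, N4, N3, C9 and C1. In that ring C2-N4 drops to a single bond and C1-C9 drops to a double bond. The acetyl group stays on C2, and the furan ring stays joined through its methylene link to C1.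

The forecaster reasoned that partner A would act as the dipole through C2 and N3, and that partner B would receive it across C1 and C9. The forecaster expected the acetyl group to draw electron density from C2. It reasoned that C2 would still carry the larger orbital coefficient. The forecaster judged partner B essentially unactivated, since it carried only an alkyl tether to the furan ring. The forecaster expected the larger coefficients to pair C2 with C1. The forecaster reasoned that the contact between N3 and C9 would trail that pairing. The forecaster pictured an asynchronous transition state, with C2-C1 the more advanced bond and N3-C9 clearly the longer contact. The forecaster reasoned that the barrier above the complex would reflect an unactivated partner and the translational and rotational freedom lost in the step. The forecaster concluded that the transition state would be central, since both forming bonds should still stand off their final lengths and the alkyne should have bent only slightly.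

The calculation locates the saddle point of this path with a single imaginary frequency of 489i cm-1, and along the path the bonds change in one stage. At this saddle point the carbonyl of the acetyl group is s-trans to the C2-N4 double bond, and the reacting atoms form a ring of five atoms. How long are the two contacts there? The optimised structure has C2-C1 measuring 2.26 Å at the transition state. The forecast of 2.20 Å for C2-C1 is 0.06 Å shorter than the calculated value and counts as a hit. At the nitrogen end of the ring, the same structure has N3-C9 measuring 2.19 Å. Concerning this second contact, the forecast of 2.45 Å for N3-C9 is 0.26 Å longer than the calculated value. The guess that N3-C9 would be clearly the longer contact does not hold: it is slightly shorter than C2-C1. The ring of the product has C2-C1 measuring 1.50 Å at the product end of the path and N3-C9 measuring 1.42 Å.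

Distances give one gauge of a bond and bond orders give another; by bond order is meant the Wiberg bond order in the IAO basis, by charge the IAO charge, at B3LYP-D3(BJ)/def2-SVP. The saddle point has C2-C1 with a bond order of 0.29 at the transition state and N3-C9 with a bond order of 0.32. Among the bonds already present in the two partners, the same structure has C2-N4 with a bond order of 1.24, C1-C9 with a bond order of 2.51 and N4-N3 with a bond order of 2.28. How far have the two new bonds come? C2-C1 has covered 29% of the way to its product bond order, and N3-C9 has covered 28% of the way to its product bond order. The two forming bonds have made 29% of their change in bond order on average. At the transition state, C2-C1 and N3-C9 are about equally far along. The blind forecast that the transition state would be central does not hold: the transition state is early.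

Between the frontier orbitals of the two partners, the gap from the HOMO of partner A to the LUMO of partner B at B3LYP-D3(BJ)/def2-SVP, 7.0 eV, is larger than the gap from the HOMO of partner B to the LUMO of partner A at B3LYP-D3(BJ)/def2-SVP, 4.2 eV.

Energies enter at this point, and unless something else is named, barriers are counted from the complex of the two partners and given in free energy (harmonic, 1 M), in the gas phase, at ωB97M-V/def2-TZVP//B3LYP-D3(BJ)/def2-SVP. What does each partner pay to reach the geometry of the saddle point? Each one is bent away from its relaxed shape, and the electronic distortion energy of partner A at B3LYP-D3(BJ)/def2-SVP in the gas phase, 22.1 kcal/mol, is larger than that of partner B, 11.3 kcal/mol. Against these costs stands an electronic interaction energy of -22.1 kcal/mol between the two distorted partners at the transition state at B3LYP-D3(BJ)/def2-SVP in the gas phase. The 22.1 kcal/mol of electronic energy to distort partner A, the 11.3 kcal/mol of electronic energy to distort partner B and the electronic interaction energy of -22.1 kcal/mol between them add up to the barrier of 11.3 kcal/mol in electronic energy above the separated molecules at B3LYP-D3(BJ)/def2-SVP in the gas phase.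

Beyond the saddle point the path runs on to the product ring, with a reaction energy that comes to -37.8 kcal/mol in free energy (harmonic, 1 M) between the minima at the two ends of the path at ωB97M-V/def2-TZVP//B3LYP-D3(BJ)/def2-SVP in the gas phase. What remains is the climb from the complex of the two partners to the saddle point. For that climb the calculation gives a 26.6 kcal/mol barrier in free energy (harmonic, 1 M) above the complex of the two partners at ωB97M-V/def2-TZVP//B3LYP-D3(BJ)/def2-SVP in the gas phase. The blind forecast of 23.0 kcal/mol for the barrier in free energy (harmonic, 1 M) above the complex of the two partners at ωB97M-V/def2-TZVP//B3LYP-D3(BJ)/def2-SVP in the gas phase lies 3.6 kcal/mol under the calculated value.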